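The forecaster thought at once of a reactive molecule meeting a plain alkene in this step: `COC(=O)C[C:6]#[N+:5][S-:8].C/[CH:2]=[CH:1]/CC#N>>COC(=O)C[C:6]1=[N:5][S:8][C@@H:2](C)[C@@H:1]1CC#N`. As drawn, from left to right, this step is a 1,3-dipolar cycloaddition of a nitrile sulfide to an alkene. Partner A is `COC(=O)C[C:6]#[N+:5][S-:8]`, which bears N5, C6 and S8, and partner B is `C/[CH:2]=[CH:1]/CC#N`, which bears C1 and C2.

The structures can be read directly. In partner A, C6 is triply bonded to N5, N5 carries a formal plus charge, and S8 carries a formal minus charge. C6 also bears a methylene that leads to a methyl ester. In partner B, C2 bears a methyl group and C1 bears a methylene that leads to a cyano group. Two bonds form, C6-C1 and S8-C2. C1-C2 drops to a single bond. C6-N5 goes from the triple bond drawn in partner A to the double bond drawn in the product. The drawn product has a five-membered ring.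

The forecaster reasoned that the cyano group would pull only weakly on the double bond, with a methylene standing between them. It reasoned the same way about the ester group, which it judged to be insulated from C6 by a methylene of its own. The forecaster concluded that the electronics would be close to those of a simple alkyl nitrile sulfide meeting a simple dialkyl alkene. The forecaster thought of nitrile sulfides as energetic and readily trapped molecules whose frontier orbitals would lie close to those of ordinary alkenes. The forecaster expected that reactivity to keep the barrier down, and it reasoned that substituents on both alkene carbons would push the barrier back up somewhat.

Sulfur was the next concern. The forecaster argued that large, soft sulfur would make a long bond to C2 in the product. S8-C2 should therefore stand clearly longer than C6-C1 at the transition state, and both should be long compared with their final lengths. The forecaster reasoned that an exothermic closure by a reactive nitrile sulfide should put the transition state on the early side of the path. It expected the two partners to be only mildly distorted and the alkene double bond to be largely intact there.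

Now to the calculation, starting with the geometry, since that is what a chemist would want to picture. Take the carbon-carbon contact. The optimised structure has a C6-C1 distance of 2.26 Å at the transition state. The forecast of 2.25 Å for C6-C1 came out 0.01 Å too short, which counts as a hit. The sulfur end of the same structure shows an S8-C2 distance of 2.74 Å. The forecast of 2.50 Å for S8-C2 came out 0.24 Å too short. In the product ring the calculation has a C6-C1 distance of 1.53 Å at the product end of the path and an S8-C2 distance of 1.86 Å.

Distances alone leave open how much bonding is present, so the next thing to look at is the electrons shared between the atoms. Bond orders are Wiberg bond orders in the IAO basis and charges are IAO charges, at B3LYP-D3(BJ)/def2-SVP. The two new contacts carry a bond order of 0.28 for C6-C1 at the transition state and a bond order of 0.26 for S8-C2. The two old multiple bonds in the same structure show a bond order of 2.17 for C6-N5 and a bond order of 1.62 for C1-C2. C6-C1 has made 29% of its change in bond order, and S8-C2 has made 27% of its change in bond order. On average the two forming bonds stand at 28% of their change in bond order. C6-C1 and S8-C2 are about equally far along at the transition state. On where the saddle point sits along the path: the blind forecast that the transition state would be early holds: this is an early transition state.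

That leaves the energy, which is what decides how a reaction behaves in practice. The level is ωB97M-V/def2-TZVP//B3LYP-D3(BJ)/def2-SVP in the gas phase and the energies are given in electronic energy, unless something else is named; a barrier is counted from the complex of the two partners. Getting the two molecules into their saddle-point shapes comes at a price. The electronic distortion energy of partner B at B3LYP-D3(BJ)/def2-SVP in the gas phase, 9.2 kcal/mol, is smaller than that of partner A, 15.9 kcal/mol. Against that price stands an electronic interaction energy of -22.7 kcal/mol between the two distorted partners at the transition state at B3LYP-D3(BJ)/def2-SVP in the gas phase. The 15.9 kcal/mol of electronic energy to distort partner A, the 9.2 kcal/mol of electronic energy to distort partner B and the electronic interaction energy of -22.7 kcal/mol between them add up to the barrier of 2.4 kcal/mol in electronic energy above the separated molecules at B3LYP-D3(BJ)/def2-SVP in the gas phase. Across the whole step the calculation has a reaction energy of -43.5 kcal/mol in electronic energy between the minima at the two ends of the path at ωB97M-V/def2-TZVP//B3LYP-D3(BJ)/def2-SVP in the gas phase. The height of the step itself comes out as a barrier in electronic energy above the complex of the two partners at ωB97M-V/def2-TZVP//B3LYP-D3(BJ)/def2-SVP in the gas phase that comes to 17.9 kcal/mol. The blind forecast of 14.0 kcal/mol for the barrier in electronic energy above the complex of the two partners at ωB97M-V/def2-TZVP//B3LYP-D3(BJ)/def2-SVP in the gas phase came out 3.9 kcal/mol too low.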